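At the reactant end of the path stand two molecules, each with its bonds as drawn. One is the alkyne `Fc1ccc(C[C:7]#[CH:8])cc1`: C7 and C8 are joined by a triple bond, C8 carries one hydrogen, and C7 carries a methylene group that links it to a benzene ring with a fluorine atom on the opposite ring carbon. The other is `C[B:1](Cl)[Cl:4]`: B1 carries a methyl group and two chlorine atoms, and Cl4 is one of these two. The step as drawn is `Fc1ccc(C[C:7]#[CH:8])cc1.C[B:1](Cl)[Cl:4]>>C[B:1](Cl)/[C:7](Cc1ccc(F)cc1)=[CH:8]\[Cl:4]`. As drawn, from left to right, this step is a haloboration of an alkyne, boron and the halogen adding to one side over four centres.

Reading the two sides against each other gives the list of changes. Two bonds form, C7-B1 and C8-Cl4, and one breaks, B1-Cl4. The other chlorine atom and the methyl group stay on B1, and the methylene group stays on C7. In the product `C[B:1](Cl)/[C:7](=[CH:8]\[Cl:4])Cc1ccc(F)cc1`, C7 and C8 are joined by a double bond, and C8 keeps its hydrogen. Cl4 is bonded to B1 on the left of the arrow and to C8 on the right. Three things are left open by the drawing: the place of the transition state, its height, and the sequence of the bond changes.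

The setting, unless another is named: electronic energy, B3LYP-D3(BJ)/def2-SVP, the gas phase, with a barrier measured from the complex of the two partners. The bond orders are of Wiberg's kind, in the IAO basis and the charges are IAO charges.

The atoms to look at along the path are B1, C7, C8 and Cl4. 25% into the stretch of the path in which the bonds change, the electronic energy at B3LYP-D3(BJ)/def2-SVP in the gas phase stands at 20.3 kcal/mol above the complex of the two partners; C7-B1 is 1.82 Å long (bond order 0.48), C8-Cl4 is 2.55 Å long (0.10), B1-Cl4 is 1.90 Å long (0.87). Where does the transition state lie? The transition state is reached at 33% of the stretch of the path in which the bonds change. How high is the barrier there? The calculation arrives at a barrier that comes to 21.9 kcal/mol in electronic energy above the complex of the two partners at B3LYP-D3(BJ)/def2-SVP in the gas phase. Beside it stands a barrier that comes to 23.8 kcal/mol in electronic energy above the complex of the two partners at ωB97M-V/def2-TZVP//B3LYP-D3(BJ)/def2-SVP in the gas phase.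

How far have the forming and breaking bonds come there on average? The three forming and breaking bonds have made 42% of their change in bond order at the transition state, on average: by that measure (under 40% early, over 60% late) it is central; where it lies on the way, in per cent of the stretch, is another measure. Which bond has come further at that point? At the transition state, C7-B1 is further along than C8-Cl4, and at the transition state, B1-Cl4 is less advanced than C7-B1. Do the bonds change together or one after the other? Along the path C8-Cl4 and B1-Cl4 change together. Where does each of them reach the midpoint of its change? C7-B1 reaches half of its change at 27% of the stretch of the path in which the bonds change; C8-Cl4 reaches half of its change at 40% of that stretch; B1-Cl4 reaches half of its change at 42% of that stretch.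

Cl4 is the atom to look at next, with its bonds to B1 and C8. 75% into the stretch of the path in which the bonds change, the electronic energy at B3LYP-D3(BJ)/def2-SVP in the gas phase stands at 2.2 kcal/mol below the complex of the two partners; C7-B1 is 1.56 Å long (bond order 0.94), C8-Cl4 is 1.79 Å long (0.98), B1-Cl4 is 2.63 Å long (0.14). At 75% of that stretch the path is not yet at its end: the energy there lies 8.2 kcal/mol above the minimum at the product end of the path. The calculation gives a -10.4 kcal/mol reaction energy in electronic energy between the minima at the two ends of the path at B3LYP-D3(BJ)/def2-SVP in the gas phase.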